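`COC/[CH:9]=[CH:5]\[O:6][CH2:8]/[CH:3]=[CH:7]/C`

Two bonds carry this step: C9-C7 forms and O6-C8 breaks. Around them the drawn double bonds trade places. C5-O6 rises to a double bond and C8-C3 rises to a double bond. C9-C5 drops to a single bond and C3-C7 drops to a single bond. The starting material is `COC/[CH:9]=[CH:5]\[O:6][CH2:8]/[CH:3]=[CH:7]/C`, an ether in which O6 links one carbon-carbon double bond directly and the other through the methylene C8. What comes out is the aldehyde `COC[C@@H:9]([C@H:7](C)[CH:3]=[CH2:8])[CH:5]=[O:6]`, with a vinyl end at C8 and two new stereocentres at C9 and C7. At the saddle point the reacting atoms form a ring of six atoms, and the calculation has it as a boat. The saddle point and the minima on both sides were optimised at B3LYP-D3(BJ)/def2-SVP in the gas phase; the other levels are single points on those structures.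

A chemist who picks a barrier out of a paper gets a barrier at some level. How high is this one, and what does a change of level do to it? One convention comes ahead of any energy: unless something else is named, an energy here is an electronic energy at B3LYP-D3(BJ)/def2-SVP in the gas phase, and a barrier is counted from the reactant at its lowest located minimum.

The shifts come next, one basis set after another and then one functional after another. With only the basis set changed, set against B3LYP-D3(BJ)/def2-SVP, B3LYP-D3(BJ)/6-31G(d)//B3LYP-D3(BJ)/def2-SVP lowers the barrier, counted from the reactant at its lowest located minimum, by 1.5 kcal/mol, both in electronic energy in the gas phase. With another basis set in its place, set against B3LYP-D3(BJ)/def2-SVP, B3LYP-D3(BJ)/def2-TZVP//B3LYP-D3(BJ)/def2-SVP moves the barrier, counted from the reactant at its lowest located minimum, by 0.8 kcal/mol, which counts as about the same, both in electronic energy in the gas phase. Then a new functional on that same basis set: set against B3LYP-D3(BJ)/def2-SVP, M06-2X/def2-TZVP//B3LYP-D3(BJ)/def2-SVP raises the barrier, counted from the reactant at its lowest located minimum, by 7.7 kcal/mol, both in electronic energy in the gas phase. Back on the geometry's own basis set, set against B3LYP-D3(BJ)/def2-SVP, PBE0-D3(BJ)/def2-SVP//B3LYP-D3(BJ)/def2-SVP raises the barrier, counted from the reactant at its lowest located minimum, by 3.8 kcal/mol, both in electronic energy in the gas phase. What is the part of the dispersion correction? The computed answer is that at B3LYP-D3(BJ)/def2-SVP, in electronic energy, the D3(BJ) dispersion term lowers the barrier, counted from the reactant at its lowest located minimum, by 5.7 kcal/mol.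

Now the barriers themselves: keeping the structures of the saddle point and of the minima on both sides as B3LYP-D3(BJ)/def2-SVP gave them, the barrier in electronic energy above the reactant at its lowest located minimum in the gas phase is 28.6 kcal/mol at B3LYP-D3(BJ)/def2-SVP, 34.2 kcal/mol at B3LYP/def2-SVP, 27.1 kcal/mol at B3LYP-D3(BJ)/6-31G(d), 27.7 kcal/mol at B3LYP-D3(BJ)/def2-TZVP, 36.2 kcal/mol at M06-2X/def2-TZVP and 32.4 kcal/mol at PBE0-D3(BJ)/def2-SVP.

What does the step give back once the aldehyde is made? For the geometry's own level the calculation finds a reaction energy of -15.9 kcal/mol in electronic energy between the separate, relaxed molecules of the two sides at B3LYP-D3(BJ)/def2-SVP in the gas phase. The second basis set has a reaction energy of -15.9 kcal/mol in electronic energy between the separate, relaxed molecules of the two sides at B3LYP-D3(BJ)/6-31G(d)//B3LYP-D3(BJ)/def2-SVP in the gas phase. The third basis set comes with a reaction energy of -14.2 kcal/mol in electronic energy between the separate, relaxed molecules of the two sides at B3LYP-D3(BJ)/def2-TZVP//B3LYP-D3(BJ)/def2-SVP in the gas phase. After the change of functional there is a reaction energy of -14.8 kcal/mol in electronic energy between the separate, relaxed molecules of the two sides at M06-2X/def2-TZVP//B3LYP-D3(BJ)/def2-SVP in the gas phase. Next stands a reaction energy of -16.8 kcal/mol in electronic energy between the separate, relaxed molecules of the two sides at PBE0-D3(BJ)/def2-SVP//B3LYP-D3(BJ)/def2-SVP in the gas phase. With the dispersion term left off, the result is a reaction energy of -12.0 kcal/mol in electronic energy between the separate, relaxed molecules of the two sides at B3LYP/def2-SVP//B3LYP-D3(BJ)/def2-SVP in the gas phase.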